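`C[C:3]#[C:1][CH2:9][O:2][S@:6](=O)c1cccc(Cl)c1`

How high is the barrier of the step below, and which number does that question call for?

The bond C3-S6 has to be made and the bond C9-O2 has to be broken in `C[C:3]#[C:1][CH2:9][O:2][S@:6](=O)c1cccc(Cl)c1>>C[C:3](=[C:1]=[CH2:9])[S:6](=O)(c1cccc(Cl)c1)=[O:2]`. The step drawn here, read from left to right, is a [2,3] rearrangement of a propargyl sulfinate to an allenyl sulfone.

On the left, O2 joins the methylene carbon C9 to S6, and a triple bond joins C1 to C3. S6 carries the chlorophenyl ring, one doubly bonded oxygen and O2 as a singly bonded oxygen. On the right, S6 has lost its link to C9 through oxygen and is bonded directly to C3, which still carries its methyl group. C1-C9 rises to a double bond, and O2-S6 rises to a double bond as well. C3-C1 is triple on the left and double on the right. At the transition state, the reacting atoms C3, C1, C9, O2 and S6 form a ring of five atoms.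

Three questions are open. From which starting point is the barrier counted? What do other levels give on the same structures? Where does the step lead?

Energies are given in electronic energy at ωB97M-V/def2-TZVP//B3LYP-D3(BJ)/def2-SVP in the gas phase and a barrier is counted from the reactant at its lowest located minimum, unless something else is named. The step carries a 32.8 kcal/mol barrier above the reactant at its lowest located minimum, in electronic energy at ωB97M-V/def2-TZVP//B3LYP-D3(BJ)/def2-SVP in the gas phase.

The left side is a single molecule, so the count starts from one of its minima. The path itself begins at a minimum of its own, and from there the calculation finds a 32.8 kcal/mol barrier above the minimum at the reactant end of the path, in electronic energy at ωB97M-V/def2-TZVP//B3LYP-D3(BJ)/def2-SVP in the gas phase.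

Now the levels, with the structures held fixed. In one line, one set of structures, the saddle point and the minima on both sides as optimised at B3LYP-D3(BJ)/def2-SVP, gives a barrier in electronic energy above the reactant at its lowest located minimum in the gas phase of 33.7 kcal/mol at B3LYP-D3(BJ)/def2-SVP, 38.6 kcal/mol at M06-2X/6-311+G(d,p), 33.5 kcal/mol at PBE0-D3(BJ)/def2-SVP and 32.8 kcal/mol at ωB97M-V/def2-TZVP. Taking the levels one at a time, with B3LYP-D3(BJ)/def2-SVP as the reference, M06-2X/6-311+G(d,p)//B3LYP-D3(BJ)/def2-SVP gives a barrier, counted from the reactant at its lowest located minimum, that is 4.9 kcal/mol higher, in electronic energy in the gas phase. Next in turn, with B3LYP-D3(BJ)/def2-SVP as the reference, PBE0-D3(BJ)/def2-SVP//B3LYP-D3(BJ)/def2-SVP moves the barrier, counted from the reactant at its lowest located minimum, by no more than 0.2 kcal/mol, in electronic energy in the gas phase: the two values count as about the same.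

Last comes the product end of the path. The step has a reaction energy that comes to -12.2 kcal/mol between the minima at the two ends of the path, in electronic energy at ωB97M-V/def2-TZVP//B3LYP-D3(BJ)/def2-SVP in the gas phase. It shows a reaction energy that comes to -0.4 kcal/mol between the minima at the two ends of the path, in electronic energy at B3LYP-D3(BJ)/def2-SVP in the gas phase.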